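Which bonds have to be made and broken in `CC1(C(F)(F)F)C[C:7](=[O+:9][O-:1])C1>>CC1(C(F)(F)F)C[C:7]2(C1)[O:9][O:1]2`?

The step drawn here, read from left to right, is a closure of a carbonyl oxide to a dioxirane.

One bond forms, C7-O1, and none breaks as drawn. C7-O9 drops to a single bond.

What surrounds the reacting atoms in the reactant, `CC1(C(F)(F)F)C[C:7](=[O+:9][O-:1])C1`? C7 is a member of a four-membered carbon ring, with a methylene group on each side, and it is doubly bonded to O9. O9 carries the formal positive charge and a single bond to O1. O1 is the terminal atom of the chain and carries the formal negative charge. The ring carbon opposite C7 bears a methyl group and a trifluoromethyl group.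

What is new in the product, `CC1(C(F)(F)F)C[C:7]2(C1)[O:9][O:1]2`? A three-membered ring of C7, O9 and O1 has closed. C7 now bears both oxygens through single bonds and is the spiro atom shared by the two rings, and neither oxygen carries a formal charge.

Both barriers are electronic energies in the gas phase, counted from the reactant at its lowest located minimum, on geometries from B3LYP-D3(BJ)/def2-SVP. From B3LYP/def2-SVP to B3LYP-D3(BJ)/def2-SVP this step's barrier goes from 19.9 kcal/mol to 19.8 kcal/mol: by -0.1 kcal/mol. In its class the 32 steps computed alike have a median move of 0.0 kcal/mol; eight of ten of those steps lie between -0.9 kcal/mol and +0.3 kcal/mol: this step lies inside that span. The class's median move, 0.0 kcal/mol, is slight, and the allowance is what counts; what carries over to a next step computed alike is the barrier at B3LYP/def2-SVP plus the class's median, with an allowance of 0.9 kcal/mol, as an estimate of the barrier at B3LYP-D3(BJ)/def2-SVP: of the steps counted, eight of ten or more bear that out. If nothing is added, this step's barrier at B3LYP/def2-SVP is 0.1 kcal/mol off the one at B3LYP-D3(BJ)/def2-SVP; with the median added the sum reads 19.9 kcal/mol and misses by 0.1 kcal/mol: within the allowance. This step is not among the 32 steps counted.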